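`C[C:2](C)=[C:7]=O.C[C:3](C)=[C:4]=O`

Two methyl groups sit on C2 and two on C3, and the neighbouring carbons C7 and C4 each carry a doubly bonded oxygen atom: `C[C:2](C)=[C:7]=O.C[C:3](C)=[C:4]=O>>C[C:2]1(C)[C:7](=O)[C:3](C)(C)[C:4]1=O`. As drawn, from left to right, this step is a [2+2] cycloaddition of two ketenes to a cyclobutane-1,3-dione. Both reactants are the same compound, dimethylketene, and the labels serve to tell the two molecules apart. In `C[C:2](C)=[C:7]=O`, C2 bears its two methyl groups and is joined by a double bond to C7, which is joined by another double bond to its oxygen atom. C7 therefore carries two double bonds and has just these two neighbours. In `C[C:3](C)=[C:4]=O`, C3 stands in the place of C2, and C4 stands in the place of C7. Neither molecule has a hydrogen atom on C2, C7, C3 or C4; every hydrogen atom belongs to a methyl group. Two bonds form, each joining one molecule to the other. C2-C4 links the dimethyl-substituted carbon C2 to the carbonyl carbon C4, and C7-C3 links the carbonyl carbon C7 to the dimethyl-substituted carbon C3. C2-C7 drops to a single bond, and C3-C4 drops to a single bond. Both carbon-oxygen double bonds are drawn unchanged on the two sides of the reaction. The product `C[C:2]1(C)[C:7](=O)[C:3](C)(C)[C:4]1=O` has a new four-membered ring, in which the two carbons bearing two methyl groups each alternate with the two carbonyl carbons.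

Gas phase, electronic energies, barriers from the separated molecules; the geometries come from B3LYP-D3(BJ)/def2-SVP. 14.9 kcal/mol at B3LYP-D3(BJ)/def2-SVP, 18.6 kcal/mol at ωB97M-V/def2-TZVP: this step's barrier moves by +3.7 kcal/mol between the two. In its class, 99 steps computed alike, the same change comes to +4.6 kcal/mol in the median and to between +3.6 kcal/mol and +5.9 kcal/mol in eight of ten: this step lies inside that span. Add the class's median to a barrier at B3LYP-D3(BJ)/def2-SVP: in eight of ten or more of these steps the sum lay within 1.3 kcal/mol of the barrier at ωB97M-V/def2-TZVP; on a next step of the class allow for as much. For this step the sum is 19.5 kcal/mol and the barrier at ωB97M-V/def2-TZVP 18.6 kcal/mol: 0.9 kcal/mol apart, within the allowance.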